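`FC(F)(F)C(F)(F)[CH:10]=[CH2:9].Clc1ccc([C:6](=[O:2])[O:5][OH:8])cc1>>FC(F)(F)C(F)(F)[C@H:10]1[CH2:9][O:8]1.Clc1ccc([C:6]([OH:2])=[O:5])cc1`

`FC(F)(F)C(F)(F)[CH:10]=[CH2:9].CC(C)[C:6](=[O:2])[O:5][OH:8]>>FC(F)(F)C(F)(F)[C@@H:10]1[CH2:9][O:8]1.CC(C)[C:6]([OH:2])=[O:5]`

The two reactions shown share their class: either one, taken from left to right as drawn, is an epoxidation of an alkene by a peracid (the Prilezhaev reaction).

The same in both: the alkene on the left, with C9 as its methylene end and a pentafluoroethyl group on C10, and the same bond changes, so one account covers the 4-chlorophenyl member and the isopropyl member alike. Left-hand side of each: that alkene plus a peracid, where C6 carries O2 as its carbonyl oxygen and O5 as a singly bonded oxygen, O5 is joined to O8, and O8 carries H8. Right-hand side of each: an epoxide and a carboxylic acid. The epoxide is a three-membered ring of two carbons and one oxygen. Its ring atoms are C9, C10 and O8. C9-O8 and C10-O8 are new bonds, and C9-C10 drops to a single bond. H8-O2 is also new on the right. O8-H8 and O8-O5 break. In the acid, O5-C6 rises to a double bond and C6-O2 drops to a single bond, so O5 is now the carbonyl oxygen and O2 the hydroxyl oxygen.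

The one change of group: the 4-chlorophenyl member has a 4-chlorophenyl group where the isopropyl member has an isopropyl group. On both sides of each reaction that group sits directly on C6, an atom whose bonds change, and next to O2 and O5. On the left it is three bonds from O8. On the right it belongs to the acid, a separate molecule from the ring of C9, C10 and O8.

Structures are not part of the comparison: reactants and products are those optimised at B3LYP-D3(BJ)/def2-SVP for both levels; a difference of 1.0 kcal/mol or less is too close to call; above that, the lower reaction energy is the more negative or less positive one; either member's reaction energy is a difference between the separate, relaxed molecules of the two sides: right-hand side less left-hand side; the reaction energies compared are electronic ones, for the gas phase.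

At B3LYP/def2-SVP, -47.4 kcal/mol is computed as the reaction energy of the 4-chlorophenyl member, -46.2 kcal/mol as that of the isopropyl member, so that the 4-chlorophenyl member lies 1.2 kcal/mol lower.

The reaction energies at B3LYP-D3(BJ)/def2-SVP are -47.2 kcal/mol (the 4-chlorophenyl member) and -46.1 kcal/mol (the isopropyl member); the 4-chlorophenyl member's reaction energy is the lower of the two, by 1.1 kcal/mol.

Subtracting the 4-chlorophenyl member's reaction energy from the isopropyl member's gives the energy of a formal exchange: the isopropyl member's reaction forwards, the 4-chlorophenyl member's backwards.

Putting B3LYP-D3(BJ)/def2-SVP in place of B3LYP/def2-SVP shifts the 4-chlorophenyl member's reaction energy by +0.2 kcal/mol and the isopropyl member's by +0.1 kcal/mol: the difference goes from +1.2 kcal/mol to +1.1 kcal/mol, a change of 0.1 kcal/mol.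

The count for this class covers 756 pairs built from 492 reactions: this change of level shifts a reaction energy by 0.1 kcal/mol and the difference within a pair by 0.1 kcal/mol, median sizes; in eight pairs out of ten the difference changes by at most 0.2 kcal/mol; ranking is possible at B3LYP/def2-SVP for 426 pairs: at B3LYP-D3(BJ)/def2-SVP the ranking comes out the same in 410, opposite in none, too close to call in 16; this pair was itself counted for the class.

In the case of one more pair from this class, take the difference as it stands at B3LYP/def2-SVP and use that value at B3LYP-D3(BJ)/def2-SVP: eight pairs out of ten stay within 0.2 kcal/mol; the ranking is kept in 410 of 426 ranked pairs; for a single reaction energy the median shift, 0.1 kcal/mol, is not above the 0.1 kcal/mol by which a difference changes; the accuracy of either level is not what these counts test.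

This pair: a change of 0.1 kcal/mol in the difference, within the 0.2 kcal/mol that covers eight pairs in ten; at B3LYP/def2-SVP as at B3LYP-D3(BJ)/def2-SVP, the lower reaction energy belongs to the 4-chlorophenyl member.

How often such an estimate holds was counted on some computed cases of the class; for further cases it may hold less often.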